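`C[C:4](C)([C:9](=[O:3])[O-:7])[C:1](C1OCCO1)=[O:5]`

One bond has to break, C4-C9, and no new bond between two atoms forms, as the drawn reaction tells you: `C[C:4](C)([C:9](=[O:3])[O-:7])[C:1](C1OCCO1)=[O:5]>>C[C:4](C)=[C:1](C1OCCO1)[O-:5].[C:9](=[O:3])=[O:7]`. The step drawn here, read from left to right, is a loss of carbon dioxide from a beta-keto carboxylate. Now read the left side with care. C4 carries two methyl groups, the carboxylate carbon C9 and the ketone carbon C1. The other substituent on the ketone is a five-membered ring holding two oxygen atoms. What changes besides C4-C9? In the same step C4-C1 rises to a double bond, C1-O5 drops to a single bond and O7-C9 rises to a double bond. The formal negative charge stands on O7 on the left and on O5 on the right. C9 leaves with O3 and O7 as carbon dioxide, `O=C=O`, and what stays behind is the anion `CC(C)=C([O-])C1OCCO1`.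

So how high is the saddle point on this path? And when somebody quotes "the barrier", which number do you hear? Let us settle the convention: the level is ωB97M-V/def2-TZVP//B3LYP-D3(BJ)/ma-def2-SVP (with p functions on hydrogen) in a conductor-like polarizable continuum model of water, the energies are given in electronic energy and a barrier is counted from the reactant at its lowest located minimum, unless something else is named; the geometries were optimised in that medium too. For this saddle point you get a barrier of 24.6 kcal/mol above the reactant at its lowest located minimum, in electronic energy at ωB97M-V/def2-TZVP//B3LYP-D3(BJ)/ma-def2-SVP (with p functions on hydrogen) in a conductor-like polarizable continuum model of water.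

Now walk through the kinds of energy. Zero-point energy is the vibrational energy that a structure keeps even in its lowest vibrational state. Include it and you reach a barrier of 22.2 kcal/mol above the reactant at its lowest located minimum, in electronic energy with zero-point energy at ωB97M-V/def2-TZVP//B3LYP-D3(BJ)/ma-def2-SVP (with p functions on hydrogen) in a conductor-like polarizable continuum model of water. Move on to enthalpy and you find a barrier of 22.7 kcal/mol above the reactant at its lowest located minimum, in enthalpy at ωB97M-V/def2-TZVP//B3LYP-D3(BJ)/ma-def2-SVP (with p functions on hydrogen) in a conductor-like polarizable continuum model of water. Then comes free energy, with a barrier of 21.0 kcal/mol above the reactant at its lowest located minimum, in free energy (harmonic, 1 atm) at ωB97M-V/def2-TZVP//B3LYP-D3(BJ)/ma-def2-SVP (with p functions on hydrogen) in a conductor-like polarizable continuum model of water. Change the treatment of the low modes and you have a barrier of 21.3 kcal/mol above the reactant at its lowest located minimum, in free energy (low modes after Grimme, 1 atm) at ωB97M-V/def2-TZVP//B3LYP-D3(BJ)/ma-def2-SVP (with p functions on hydrogen) in a conductor-like polarizable continuum model of water. What about the standard state? Here you read a barrier of 21.0 kcal/mol above the reactant at its lowest located minimum, in free energy (harmonic, 1 M) at ωB97M-V/def2-TZVP//B3LYP-D3(BJ)/ma-def2-SVP (with p functions on hydrogen) in a conductor-like polarizable continuum model of water, and beside it a barrier of 21.3 kcal/mol above the reactant at its lowest located minimum, in free energy (low modes after Grimme, 1 M) at ωB97M-V/def2-TZVP//B3LYP-D3(BJ)/ma-def2-SVP (with p functions on hydrogen) in a conductor-like polarizable continuum model of water.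

What does the method do to the number? Keeping the structures of the saddle point and of the minima on both sides as B3LYP-D3(BJ)/ma-def2-SVP (with p functions on hydrogen) gave them, the barrier in electronic energy above the reactant at its lowest located minimum in a conductor-like polarizable continuum model of water is 22.6 kcal/mol at B3LYP-D3(BJ)/ma-def2-SVP (with p functions on hydrogen), 19.1 kcal/mol at B3LYP-D3(BJ)/def2-TZVP, 23.3 kcal/mol at ωB97X-D/def2-TZVP and 24.6 kcal/mol at ωB97M-V/def2-TZVP.

And the medium? Going from the gas phase to a conductor-like polarizable continuum model of water at B3LYP-D3(BJ)/ma-def2-SVP (with p functions on hydrogen), both on the geometries optimised in a conductor-like polarizable continuum model of water, in electronic energy, raises the barrier, counted from the reactant at its lowest located minimum, by 10.1 kcal/mol. Take the next medium: going from the gas phase to a conductor-like polarizable continuum model of acetonitrile at B3LYP-D3(BJ)/ma-def2-SVP (with p functions on hydrogen), both on the geometries optimised in a conductor-like polarizable continuum model of water, in electronic energy, raises the barrier, counted from the reactant at its lowest located minimum, by 9.9 kcal/mol. One more remains: going from the gas phase to a conductor-like polarizable continuum model of dichloromethane at B3LYP-D3(BJ)/ma-def2-SVP (with p functions on hydrogen), both on the geometries optimised in a conductor-like polarizable continuum model of water, in electronic energy, raises the barrier, counted from the reactant at its lowest located minimum, by 9.0 kcal/mol.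

Where does the step lead? The path ends with a 20.8 kcal/mol reaction energy between the minima at the two ends of the path, in electronic energy at B3LYP-D3(BJ)/ma-def2-SVP (with p functions on hydrogen) in a conductor-like polarizable continuum model of water. The same path carries a 21.8 kcal/mol reaction energy between the minima at the two ends of the path, in electronic energy at ωB97M-V/def2-TZVP//B3LYP-D3(BJ)/ma-def2-SVP (with p functions on hydrogen) in a conductor-like polarizable continuum model of water.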